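`Br[C:3]#[CH:9].C1CO[BH:6]O1`

What is the barrier of this step, and which numbers can rightly carry that name?

The bonds to be made are C3-B6 and C9-H6, and the bond to be broken is B6-H6, in the reaction `Br[C:3]#[CH:9].C1CO[BH:6]O1>>Br[C:3](=[CH2:9])[B:6]1OCCO1`. As drawn, from left to right, this step is a hydroboration of an alkyne by a free monomeric borane, boron and hydrogen adding to one side over four centres. Boron ends on C3, the carbon that bears the bromine, and H6 ends on C9. The five-membered ring with its two oxygens is drawn alike on both sides. How high is the saddle point between these two ends? What becomes of that height when the kind of energy, the level or the medium is changed?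

Unless something else is named, barriers are counted from the separated molecules and given in electronic energy, in the gas phase, at ωB97M-V/def2-TZVP//B3LYP-D3(BJ)/def2-SVP. On that footing the calculation gives a barrier that comes to 35.9 kcal/mol above the separated molecules, in electronic energy at ωB97M-V/def2-TZVP//B3LYP-D3(BJ)/def2-SVP in the gas phase.

The first correction brings a barrier that comes to 35.9 kcal/mol above the separated molecules, in electronic energy with zero-point energy at ωB97M-V/def2-TZVP//B3LYP-D3(BJ)/def2-SVP in the gas phase, and at B3LYP-D3(BJ)/def2-SVP in the gas phase, electronic energy with zero-point energy in place of electronic energy moves the barrier, counted from the separated molecules, by 0.0 kcal/mol: the two values count as about the same. The second brings a barrier that comes to 35.2 kcal/mol above the separated molecules, in enthalpy at ωB97M-V/def2-TZVP//B3LYP-D3(BJ)/def2-SVP in the gas phase, and at B3LYP-D3(BJ)/def2-SVP in the gas phase, enthalpy in place of electronic energy moves the barrier, counted from the separated molecules, by 0.7 kcal/mol: the two values count as about the same. Free energy, the next kind, gives a barrier that comes to 46.7 kcal/mol above the separated molecules, in free energy (harmonic, 1 atm) at ωB97M-V/def2-TZVP//B3LYP-D3(BJ)/def2-SVP in the gas phase, and at B3LYP-D3(BJ)/def2-SVP in the gas phase, free energy (harmonic, 1 atm) in place of electronic energy raises the barrier, counted from the separated molecules, by 10.8 kcal/mol. The treatment of low modes after Grimme gives each vibration an entropy between that of a harmonic oscillator and that of a free rotor, the closer to the rotor the softer the vibration, while zero-point energy and enthalpy stay harmonic. With that treatment the step has a barrier that comes to 46.7 kcal/mol above the separated molecules, in free energy (low modes after Grimme, 1 atm) at ωB97M-V/def2-TZVP//B3LYP-D3(BJ)/def2-SVP in the gas phase, and at B3LYP-D3(BJ)/def2-SVP in the gas phase, free energy (low modes after Grimme, 1 atm) in place of electronic energy raises the barrier, counted from the separated molecules, by 10.8 kcal/mol. A change of standard state gives a barrier that comes to 44.8 kcal/mol above the separated molecules, in free energy (harmonic, 1 M) at ωB97M-V/def2-TZVP//B3LYP-D3(BJ)/def2-SVP in the gas phase, and with the low modes treated after Grimme the figure is a barrier that comes to 44.8 kcal/mol above the separated molecules, in free energy (low modes after Grimme, 1 M) at ωB97M-V/def2-TZVP//B3LYP-D3(BJ)/def2-SVP in the gas phase. At B3LYP-D3(BJ)/def2-SVP in the gas phase, free energy (harmonic, 1 M) in place of electronic energy raises the barrier, counted from the separated molecules, by 8.9 kcal/mol, and at B3LYP-D3(BJ)/def2-SVP in the gas phase, free energy (low modes after Grimme, 1 M) in place of electronic energy raises the barrier, counted from the separated molecules, by 8.9 kcal/mol.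

The same geometries can carry other levels. Level after level on the same structures (the saddle point and the minima on both sides, from B3LYP-D3(BJ)/def2-SVP), the barrier in electronic energy above the separated molecules in the gas phase reads 33.2 kcal/mol at B3LYP-D3(BJ)/def2-SVP, 40.5 kcal/mol at B3LYP/6-31G(d), 31.4 kcal/mol at PBE0-D3(BJ)/def2-TZVP, 36.8 kcal/mol at ωB97X-D/def2-TZVP and 35.9 kcal/mol at ωB97M-V/def2-TZVP. With B3LYP-D3(BJ)/def2-SVP as the reference, B3LYP/6-31G(d)//B3LYP-D3(BJ)/def2-SVP gives a barrier, counted from the separated molecules, that is 7.3 kcal/mol higher, in electronic energy in the gas phase, and with B3LYP-D3(BJ)/def2-SVP as the reference, ωB97X-D/def2-TZVP//B3LYP-D3(BJ)/def2-SVP gives a barrier, counted from the separated molecules, that is 3.6 kcal/mol higher, in electronic energy in the gas phase. With B3LYP-D3(BJ)/def2-SVP as the reference, PBE0-D3(BJ)/def2-TZVP//B3LYP-D3(BJ)/def2-SVP gives a barrier, counted from the separated molecules, that is 1.8 kcal/mol lower, in electronic energy in the gas phase.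

Two solvents come last, each in two continuum models. The barrier, counted from the separated molecules, moves by 0.5 kcal/mol on the way from the gas phase into a conductor-like polarizable continuum model of toluene, at B3LYP-D3(BJ)/def2-SVP, in electronic energy: the two values count as about the same, and the barrier, counted from the separated molecules, moves by 0.8 kcal/mol on the way from the gas phase into the SMD (solvation model based on density) continuum model of toluene, at B3LYP-D3(BJ)/def2-SVP, in electronic energy: the two values count as about the same. The barrier, counted from the separated molecules, moves by 0.8 kcal/mol on the way from the gas phase into a conductor-like polarizable continuum model of acetonitrile, at B3LYP-D3(BJ)/def2-SVP, in electronic energy: the two values count as about the same, and the barrier, counted from the separated molecules, falls by 1.1 kcal/mol on the way from the gas phase into the SMD (solvation model based on density) continuum model of acetonitrile, at B3LYP-D3(BJ)/def2-SVP, in electronic energy.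

The step ends with a -55.2 kcal/mol reaction energy between the minima at the two ends of the path, in electronic energy at B3LYP-D3(BJ)/def2-SVP in the gas phase. The same step has a -53.4 kcal/mol reaction energy between the minima at the two ends of the path, in electronic energy at ωB97M-V/def2-TZVP//B3LYP-D3(BJ)/def2-SVP in the gas phase.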